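`C/[N:8]=[CH:1]/[CH:3]=[N+:5]=[N-:6]>>C[n:8]1[cH:1][cH:3][n:5][n:6]1`

`COC(=O)O[C:3](/[CH:1]=[N:8]/C)=[N+:5]=[N-:6]>>COC(=O)O[c:3]1[cH:1][n:8](C)[n:6][n:5]1`

Read from left to right, both reactions drawn here are of one class: each is a ring closure of an alpha-diazoimine to a 1,2,3-triazole.

One substituent separates the two structures: C3 bears a hydrogen atom in the hydrogen member and, in the methoxycarbonyloxy member, a methoxycarbonyloxy group joined to C3 through an oxygen atom. Everything else in the drawings is shared. Each reactant is an open chain of five atoms in the sequence N8, C1, C3, N5, N6, with a methyl group on N8. N8 is the imine nitrogen, doubly bonded to C1, which carries a hydrogen atom and is singly bonded to C3. C3 is the diazo carbon, and N5 and N6 are the two diazo nitrogens, with the formal positive charge on N5 and the formal negative charge on N6. In both reactions the one new bond is N8-N6, which joins the two ends of the chain and closes a ring; no drawn bond breaks. N8-C1, double in the chain, and C1-C3, single in the chain, become ring bonds. The changed group stands on C3, outside the new bond: C1 lies between C3 and N8, and N5 lies between C3 and N6. Each product is a five-membered triazole ring of N8, N6, N5, C3 and C1, which retains the methyl group on N8 and the substituent on C3.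

The geometries come from B3LYP-D3(BJ)/def2-SVP for both levels; all barriers here are electronic energies in the gas phase; the zero of both barriers is the reactant at its lowest located minimum; a gap is called only where it is larger than 1.0 kcal/mol.

At M06-2X/def2-TZVP one finds a barrier of 12.2 kcal/mol for the hydrogen member and of 9.6 kcal/mol for the methoxycarbonyloxy member, a gap of 2.6 kcal/mol with the methoxycarbonyloxy member as the lower.

The hydrogen member comes to a barrier of 9.7 kcal/mol at ωB97M-V/def2-TZVP, the methoxycarbonyloxy member to one of 8.0 kcal/mol: the two lie 1.7 kcal/mol apart, and the methoxycarbonyloxy member has the lower barrier.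

The barriers move by -2.5 kcal/mol for the hydrogen member and by -1.6 kcal/mol for the methoxycarbonyloxy member between M06-2X/def2-TZVP and ωB97M-V/def2-TZVP; the methoxycarbonyloxy member's barrier less the hydrogen member's makes a gap of -2.6 kcal/mol before the change and of -1.7 kcal/mol after, a move of 0.9 kcal/mol.

Over 31 counted pairs, made of 31 reactions of this class, barriers move by 2.5 kcal/mol in the median, gaps by 0.5 kcal/mol, each taken without its sign; in eight of ten pairs the gap moves by 0.8 kcal/mol at most; of the 18 pairs whose gap is called at M06-2X/def2-TZVP, the order is kept at ωB97M-V/def2-TZVP by 14, turned round by none and too close to call for 4; this pair is among those counted.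

Where a further pair of the class comes in, the gap at M06-2X/def2-TZVP carries over to ωB97M-V/def2-TZVP as it is, within 0.8 kcal/mol in eight cases of ten; a single barrier is another matter: its median move, 2.5 kcal/mol, is at least twice the gap's, 0.5 kcal/mol; the 0.8 kcal/mol comes from the spread of the gaps' moves and holds nothing of the error of either level.

This pair's own move of the gap, 0.9 kcal/mol, lies beyond the 0.8 kcal/mol of eight in ten; and the order stands: the lower barrier is the methoxycarbonyloxy member's at M06-2X/def2-TZVP and at ωB97M-V/def2-TZVP.

How often such an estimate holds was counted on some computed cases of the class; for further cases it may hold less often.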